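How high is the barrier for this step on rhodium? Start with the drawing.

`[RhH2+:4]<-1<-2(<-[CH:8](=[CH2:6]2)CO/[N:1]=C2/C(=Nc3ccccc23)c2c3c(cccc3)[nH]c2)(<-[P:5](CC[P:2]1(C)C)(C)C)<-[OH:7]C>>[RhH+:4]<-1([C@H:8]([CH3:6])CO/[N:1]=C2/C(=Nc3ccccc23)c2c[nH]c3c2cccc3)(<-[P:2](CC[P:5]1(C)C)(C)C)<-[OH:7]C`

What happens here is a hydride shift from a cationic rhodium dihydride to the end carbon of a bound alkene. The alkene C8-C6 sits side-on on Rh4, next to H4 and a further hydride. C8 carries the tether: a methylene, an oxygen, then N1 of an oxime ether, whose carbon lies in a fused ring that also bears an indole group. At the start Rh4 carries bis(dimethylphosphino)ethane and methanol. Both phosphorus atoms carry methyl groups, and with Rh4 and the ethane bridge they make a chelate ring. The complex holds one positive charge, and no counterion was included. In the end structure C8 sits on Rh4 by a single bond, and C6 has become a methyl group. The alkene starts lined up with the bond from Rh4 to H4, so no turn is in the barrier. A neural network potential named OrbMol v2 produced energies and structures. One arrangement of the ligands was computed.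

Working from a note on the starting form, the drawing and the kind of step, with no number in hand, the forecaster read a crowded rhodium centre and judged that little reorganisation was needed. It pictured H4 sliding toward C6 while C8 tightened onto the metal. It reasoned that the strongly donating phosphine kept the metal electron-rich and that the cationic centre made the alkene a good acceptor, and it settled on a low barrier. It took the tether as adding only mild strain and counted some relief from losing the side-on hold. It then weighed the new carbon-hydrogen and metal-alkyl bonds against the lost alkene hold and metal-hydride bond, and it called the step downhill, with the open site on the metal limiting the gain. It placed the saddle point early to middle, with H4 still clearly bonded to the metal.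

OrbMol v2 was fitted to ωB97M-V/def2-TZVPD, and a small network trained at that level on like steps corrected its electronic energies. Zero-point energy is not part of the electronic energies, while a hydrogen moves in this step. The zero is the starting minimum, with gas-phase electronic energy. The step faces a 3.1 kcal/mol barrier, and the calculation gives 5.8 kcal/mol for the reverse step. One initial conformer underlies the barrier. On the barrier the forecaster said 7.0 kcal/mol, which is 3.9 kcal/mol too high. The step ends 2.7 kcal/mol below its start. On the end minus the start the forecaster named -9.0 kcal/mol, which is 6.3 kcal/mol too low.

Now the geometry. C6-H4 forms while Rh4-H4 and Rh4-C6 turn into an agostic contact. Rh4-H4 reads 1.62 Å at the top, against 1.58 Å at the outset and 1.84 Å at the finish. The guess of 1.68 Å for Rh4-H4 at the saddle point proved 0.06 Å too long. The saddle-point length of C6-H4 is left out, as the method fixes it less well. At the finish C6-H4 stands at 1.19 Å. At the end H4 and C6 are held by Rh4 in an agostic contact that is not drawn. Rh4-C6 goes from 2.25 Å at the outset to 2.23 Å at the top and to 2.31 Å at the finish. Next come the carbon framework and the alkyl carbon: C8-C6 reads 1.42 Å at the top, against 1.38 Å at the outset and 1.50 Å at the finish. At the top Rh4-C8 is 2.16 Å, at the finish 2.08 Å. The chelate gives the remaining pair. Rh4-P5 goes from 2.38 Å at the outset to 2.34 Å at the top and to 2.24 Å at the finish. At the outset Rh4-P2 is 2.25 Å, at the top 2.29 Å, at the finish 2.35 Å. Last, the contact H7···N1 keeps the value 1.9 Å from start to end.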